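On seeing the two reactants, `CC(=O)O` and `CC(N)=O`, the forecaster thought of a methyl carbon that has to change hands between two carbon centres. The forecaster reasoned that such a carbon has neither a lone pair nor an empty orbital of low energy with which to bridge two partners. It would therefore have to adopt an arrangement with both partial carbon-carbon bonds long and weak. The forecaster judged that the amide would give scant help, since its nitrogen lone pair was thought to be shared with its own carbonyl group. The carboxyl carbon was expected to be a poor recipient for the methyl group, because the forecaster pictured it as stabilised by its hydroxyl group. The forecaster argued further that the products should lie above the reactants in energy. From all this the forecaster concluded that the barrier should be very large and that the transition state should be late. The breaking carbon-carbon bond was expected to be stretched well past a normal bond length, and the forecaster pictured the proton as largely given over to the oxygen.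

The drawn structures fix what has to change. In the labelled reaction `C[C:2](O)=[O:4].O=[C:9]([NH2:6])[CH3:1]>>O=[C:9]=[NH:6].C[C:2](O)([OH:4])[CH3:1]`, C2-C1 forms and O4-H6 forms, while C1-C9 breaks and N6-H6 breaks. The products are `[NH:6]=[C:9]=O` and `C[C:2]([CH3:1])(O)[OH:4]`. The reacting atoms C1, C9, N6, H6, O4 and C2 make up a ring of six atoms at the transition state.

The RGD1 data set gives the saddle point and the energies: electronic energies at B3LYP-D3/TZVP in the gas phase, each side as the set optimised it, each molecule on its own. Ours, on the set's geometries, are the bond orders (Wiberg, IAO basis) and the IAO charges, at B3LYP-D3(BJ)/def2-SVP. The set assigned the saddle point to this reaction with a trained classifier, and it reports no path followed from it at a DFT level.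

The methyl transfer comes up for inspection at its breaking bond, where the optimised saddle point has a C1-C9 distance of 2.07 Å at the transition state. On this distance, the forecast of 2.15 Å for C1-C9 is 0.08 Å longer than the calculated value and counts as a hit. The forming partner of that bond shows a C2-C1 distance of 2.13 Å. The proton transfer is described by an N6-H6 distance of 1.50 Å. The forecast of 1.35 Å for N6-H6 is 0.15 Å shorter than the calculated value and counts as a hit. On the oxygen side the geometry has an O4-H6 distance of 1.06 Å.

The bond orders say how much of each change is in place in this one picture. For the two bonds to the methyl carbon: C2-C1 stands at 45% of its change in bond order, and C1-C9 stands at 60% of its change in bond order. For the two bonds to the proton: O4-H6 stands at 69% of its change in bond order, and N6-H6 stands at 70% of its change in bond order. At the transition state, C2-C1 is less advanced than O4-H6, and at the transition state, C2-C1 is less advanced than N6-H6. On average the four forming and breaking bonds stand at 61% of their change in bond order at the transition state. As to where the saddle point stands between the two sides, the blind forecast that the transition state would be late holds: the transition state is late.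

The energies remain. The two sides are separated by a reaction energy that comes to 16.5 kcal/mol. For the back reaction the data set implies a reverse barrier above the separate products that comes to 60.4 kcal/mol. In the forward direction the calculation gives a barrier of 76.9 kcal/mol above the separate reactants. Against that figure, the blind forecast of 68.0 kcal/mol for the barrier lies 8.9 kcal/mol under the calculated value. A second calculation, at the more reliable ωB97M-V/def2-TZVP//B3LYP-D3(BJ)/def2-SVP and with each molecule at its lowest located minimum, gives this step a forward barrier of 85.0 kcal/mol.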